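The exam question asks for a walk from the drawn structures of the step `C[N+:2]([C-:5](c1ccc(Br)cc1)[CH:8]=[CH2:6])=[CH2:1]>>C[N:2]1[C:5](c2ccc(Br)cc2)=[CH:8][CH2:6][CH2:1]1` to its barrier and its reaction energy. Where between reactant and product does the saddle point of this step lie?

Start with the reactant, `[CH2:6]=[CH:8][C-:5](c1ccc(Br)cc1)[N+:2](=[CH2:1])C`. N2 bears a positive formal charge, a methyl group and a double bond to the methylene end C1. Its other neighbour, C5, bears a negative formal charge and the bromophenyl group, and C5 is also joined to C8. C8 is doubly bonded to the second methylene end, C6. The atoms C1, N2, C5, C8 and C6 thus make an open chain whose two ends are unsubstituted carbons. The product, `CN1CCC=C1c1ccc(Br)cc1`, holds a five-membered ring with the nitrogen in it and the bromophenyl group on a ring carbon of a double bond.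

The step drawn here, read from left to right, is a 1,5-electrocyclisation of a C-vinyl azomethine ylide.

Reading the two drawings against each other, one bond forms, C1-C6, and no bond breaks. The rest of the chain reorganises in the same step: N2-C1 drops to a single bond, C8-C6 drops to a single bond, and C5-C8 rises to a double bond. What the drawings leave open is how much of this has happened at the saddle point, and how the two ends of the chain differ on the way there.

Begin with the distance between the two ends. The optimised structure shows C1-C6 at 2.45 Å at the transition state, against C1-C6 at 1.54 Å at the product end of the path.

How far has each bond moved in electronic terms? Charges are IAO charges and bond orders are Wiberg bond orders in the IAO basis, at B3LYP-D3(BJ)/def2-SVP. The forming bond shows a bond order of 0.41 for C1-C6 at the transition state, and C1-C6 has covered 31% of the way to its product bond order. Three other bonds of the chain stand at a bond order of 1.43 for C5-C8, a bond order of 1.31 for N2-C1 and a bond order of 1.48 for C8-C6.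

Do the charges on the two methylene ends shift on the way to the saddle point? C1 carries a charge of -0.30 e on C1 at the reactant end of the path and a charge of -0.24 e on C1 at the transition state. C6 carries a charge of -0.35 e on C6 at the reactant end of the path and a charge of -0.35 e on C6 at the transition state.

That settles the opening question: the transition state is early, and the path has a single stage.

How high is the climb to this point? The level is ωB97M-V/def2-TZVP//B3LYP-D3(BJ)/def2-SVP in the gas phase and the energies are given in electronic energy, unless something else is named; a barrier is counted from the reactant at its lowest located minimum. The calculation gives a barrier in electronic energy above the reactant at its lowest located minimum at ωB97M-V/def2-TZVP//B3LYP-D3(BJ)/def2-SVP in the gas phase that comes to 9.1 kcal/mol.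

What does a continuum medium do to the barrier? Going from the gas phase to the SMD (solvation model based on density) continuum model of acetonitrile at B3LYP-D3(BJ)/def2-SVP, in electronic energy, moves the barrier, counted from the reactant at its lowest located minimum, by 0.4 kcal/mol, which counts as about the same. For the second medium, going from the gas phase to the SMD (solvation model based on density) continuum model of toluene at B3LYP-D3(BJ)/def2-SVP, in electronic energy, moves the barrier, counted from the reactant at its lowest located minimum, by 0.3 kcal/mol, which counts as about the same.

Where does the step end, once the ring is closed? It ends with a reaction energy in electronic energy between the separate, relaxed molecules of the two sides at ωB97M-V/def2-TZVP//B3LYP-D3(BJ)/def2-SVP in the gas phase that comes to -46.5 kcal/mol.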